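Look at the structures, and at the groups on and next to the reacting atoms: `[H]/N=[C:8](\C)[CH2:4]/[N:6]=[CH:9]\C>>[H]/N=[C:8](C)/[N+:6](=[CH:9]/C)[CH2-:4]`. In this step, as in every member of its class, a carbon-nitrogen bond forms and a carbon-carbon bond breaks; the members are steps that start from one molecule, all from two public data sets and recomputed here. Of a structure only the changing bonds, and which of them have an atom in common, decide on membership; 10 non-hydrogen atoms is the largest member's size. What is the reactant? An open chain with no ring and no formal charge, holding two imine units. What sits at the reacting atoms? C8 carries a methyl group and a doubly bonded nitrogen with one hydrogen on it, and its remaining neighbour is C4. And C4? It is a methylene carbon, with two hydrogens, placed between C8 and N6. N6 is the nitrogen of the second imine unit, doubly bonded to C9, and C9 bears one hydrogen and a methyl group. Which bonds must change? C4-C8 breaks, and C8-N6 forms as the new bond. At the saddle point, three of the four labelled atoms, C4, C8 and N6, form a ring, and C9 lies outside it. What is new in the product? N6 now has three carbon neighbours, C4, C8 and C9, and carries a formal positive charge. C4, bonded to N6 and to no other carbon, is a methylene end with a formal negative charge. You are looking at one molecule with both charges in it, and its net charge is zero. In this class one molecule passes through the saddle point; its barriers here are measured from the minimum at the reactant end of the path, at B3LYP-D3(BJ)/def2-SVP, on that level's own geometries and harmonic frequencies, the gas ideal at 1 atm, 298.15 K. The Gibbs free energy of activation is the electronic barrier plus the changes in zero-point energy and thermal enthalpy, plus the entropy term, which is minus the temperature times the change in entropy. This step has an electronic barrier of 62.9 kcal/mol; in free energy it stands at 61.8 kcal/mol: a correction of -1.1 kcal/mol. The class is counted over 250 steps: their median correction is -2.0 kcal/mol, and four in five of them fall between -3.3 kcal/mol and -1.3 kcal/mol; the step told here lies over that range. On a further step of the class take 2.0 kcal/mol off the electronic barrier and keep a margin of 1.3 kcal/mol: that held in at least four of five counted steps. 62.9 kcal/mol less 2.0 kcal/mol leaves 60.9 kcal/mol; computed: 61.8 kcal/mol; the gap, 0.9 kcal/mol, lies inside the margin; the margin is the longer of that range's two sides from the median, so a step beyond the end nearer the median can still lie inside it.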